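A: The step as drawn: `Brc1ccc([C:2]#[N+:4][CH-:1][C:3](C2CC2)=[O:5])cc1>>Brc1ccc(-[c:2]2[o:5][c:3](C3CC3)[cH:1][n:4]2)cc1`. C2 carries the bromophenyl ring and is triple-bonded to N4, which has a formal positive charge. C1, with one hydrogen and a formal negative charge, links N4 to C3. C3 carries the cyclopropyl group and is double-bonded to O5. The step drawn here, read from left to right, is a ring closure of a C-acyl nitrile ylide to an oxazole.

B: Which bonds have to change on the way across?

A: One bond forms, C2-O5. The oxazole of the product is a five-membered ring. In the drawing, C3-O5 drops to a single bond, C1-C3 rises to a double bond, and C2-N4 goes from triple to double.

B: So how far apart are C2 and O5 at the saddle point, and how much of the new bond exists there?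

A: The bond orders are of Wiberg's kind, in the IAO basis and the charges are IAO charges, at B3LYP-D3(BJ)/def2-SVP. The optimised saddle structure shows a C2-O5 distance of 2.51 Å at the transition state and a bond order of 0.16 for C2-O5. For comparison, the ring ends up with a C2-O5 distance of 1.37 Å at the product end of the path. C2-O5 has made 10% of its change in bond order at the transition state.

B: What about the three bonds that have to reorganise around it?

A: The calculation has a bond order of 1.59 for C3-O5, a bond order of 2.21 for C2-N4 and a bond order of 1.21 for C1-C3. The saddle point is early.

B: Does charge move between the two closing atoms on the way to that point?

A: O5 carries a charge of -0.51 e on O5 at the reactant end of the path and a charge of -0.51 e on O5 at the transition state. C2 carries a charge of 0.17 e on C2 at the reactant end of the path and a charge of 0.21 e on C2 at the transition state.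

B: How high is the climb, then, and where does the step end?

A: What follows is electronic energy at M06-2X/def2-TZVP on geometries from B3LYP-D3(BJ)/def2-SVP in the gas phase, with each barrier counted from the reactant at its lowest located minimum, wherever nothing else is named. The calculation gives the step a barrier that comes to 2.2 kcal/mol above the reactant at its lowest located minimum, in electronic energy at M06-2X/def2-TZVP//B3LYP-D3(BJ)/def2-SVP in the gas phase. The path ends with a -44.4 kcal/mol reaction energy between the reactant and the product, each at its lowest located minimum, in electronic energy at M06-2X/def2-TZVP//B3LYP-D3(BJ)/def2-SVP in the gas phase.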